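We start from the frontier orbitals of the two molecules on the board, `Cl[C:7]#[CH:8].C[S:5][OH:1]>>C[S@@:5]([C:7](Cl)=[CH2:8])=[O:1]`. Partner A is `[CH:8]#[C:7]Cl`, which bears C7 and C8, and partner B is `C[S:5][OH:1]`, which bears O1, S5 and H1. For partner A we write down the HOMO of partner A at -7.5 eV at B3LYP-D3(BJ)/def2-SVP and the LUMO of partner A at 0.9 eV at B3LYP-D3(BJ)/def2-SVP. For partner B we write down the HOMO of partner B at -6.1 eV at B3LYP-D3(BJ)/def2-SVP and the LUMO of partner B at -0.1 eV at B3LYP-D3(BJ)/def2-SVP. Setting each occupied level against the empty level of the other partner, the gap from the HOMO of partner B to the LUMO of partner A at B3LYP-D3(BJ)/def2-SVP, 7.0 eV, is smaller than the gap from the HOMO of partner A to the LUMO of partner B at B3LYP-D3(BJ)/def2-SVP, 7.5 eV.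

The step drawn here, read from left to right, is a syn addition of a sulfenic acid to an alkyne over five centres, giving the vinyl sulfoxide.

Now let us read the drawing atom by atom. C7 carries the chlorine, and C8 is the terminal carbon with its one hydrogen. S5 carries the methyl group and O1, and H1 sits on O1. On the right-hand side, S5 is attached to C7, the former H1 is attached to C8, and O1 stays on S5. So two bonds form, C7-S5 and C8-H1, and one breaks, O1-H1. The triple bond C8-C7 becomes a double bond, and the single bond S5-O1 rises to a double bond.

That leaves us with several open questions. How long are these three bonds at the saddle point, and how far has each one come? Does the hydrogen leave O1 and arrive at C8 in one movement? Which partner gives up charge? How high is the climb, and where does it end?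

The transition state has 1.61 Å for C8-H1 and 2.37 Å for C7-S5 and 1.07 Å for O1-H1 at the transition state, with a single imaginary frequency of 367i cm-1. The path starts from O1-H1 at 0.97 Å at the reactant end of the path and ends at C8-H1 at 1.09 Å at the product end of the path and C7-S5 at 1.84 Å.

By bond order is meant the Wiberg bond order in the IAO basis, by charge the IAO charge, at B3LYP-D3(BJ)/def2-SVP. For the two new bonds, C8-H1 stands at 24% of its change in bond order at the transition state, and C7-S5 stands at 43% of its change in bond order. For the bond that breaks, O1-H1 stands at 26% of its change in bond order. Do O1-H1 and C8-H1 move in step? Along the path O1-H1 and C8-H1 change together, and along the path the bonds change in one stage. Where does the saddle point lie between the two ends? On average the three forming and breaking bonds stand at 31% of their change in bond order at the transition state, and the saddle point is early.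

Back to our question about the electrons. Partner B has given up 0.22 e of charge at the transition state, and partner A has taken up 0.22 e of charge at the transition state. On the sulfur we read 0.32 e on S5 at the reactant end of the path and 0.61 e on S5 at the transition state.

Now we can turn to the energies. What follows is electronic energy at ωB97M-V/def2-TZVP on geometries from B3LYP-D3(BJ)/def2-SVP in the gas phase, with each barrier counted from the separated molecules, wherever nothing else is named. For the climb, the calculation gives a 10.2 kcal/mol barrier at ωB97M-V/def2-TZVP//B3LYP-D3(BJ)/def2-SVP in the gas phase, in electronic energy, above the separated molecules. The step ends with a -38.4 kcal/mol reaction energy at ωB97M-V/def2-TZVP//B3LYP-D3(BJ)/def2-SVP in the gas phase, in electronic energy, between the separate, relaxed molecules of the two sides.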